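You start from a ring of six reacting atoms at the saddle point, the ring in which the bonds change, and its atoms come from the two molecules of this reaction: `N#C[C:2]([CH:4]=[CH2:7])=[CH2:6].N#C[C:9]#[C:3]C#N>>N#C[C:2]1=[CH:4][CH2:7][C:9](C#N)=[C:3](C#N)[CH2:6]1`. The step drawn here, read from left to right, is a Diels-Alder reaction with an alkyne as the dienophile.

What are the two molecules? On the left you have `[CH2:7]=[CH:4][C:2](=[CH2:6])C#N`, a chain of four carbons in the order C6, C2, C4, C7. The double bonds are C2-C6 and C4-C7, and the single bond C2-C4 joins them. What sits on that chain? C2 bears a cyano group, C4 bears a hydrogen, and C6 and C7 are the two methylene ends. So C6 is the end next to the substituted carbon, and C7 is the end next to C4.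

And the partner? It is `N#C[C:9]#[C:3]C#N`, in which the triple bond C9-C3 joins two carbons that each bear a cyano group. Neither of these two carbons carries a hydrogen. You are therefore looking at three cyano groups in all, and each stands directly on one of the carbons that react.

Which bonds change? Two bonds form: the new bond C7-C9 links one methylene end to the alkyne, and the new bond C6-C3 links the other methylene end to it. Nothing breaks as drawn; the other four bonds change their order. C2-C4 rises to a double bond. C4-C7 drops to a single bond, and C2-C6 drops to a single bond as well. C9-C3 passes from a triple bond to a double bond.

What is new in the product, `N#C[C:2]1=[CH:4][CH2:7][C:9](C#N)=[C:3](C#N)[CH2:6]1`? It has a closed ring of six carbons, with double bonds at C2-C4 and C9-C3 and a methylene group at each of C6 and C7.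

B3LYP-D3(BJ)/def2-SVP, gas phase, for energies, geometries and harmonic frequencies alike; in this class two molecules meet at the saddle point, and both barriers count from the separated molecules. The energy that vibrations keep at absolute zero, the zero-point energy, differs between starting point and saddle point: that difference is added. The barrier goes from 13.8 kcal/mol in electronic energy to 14.7 kcal/mol with zero-point energy: by +0.9 kcal/mol. In the 78 reactions counted for this class the median correction is +1.0 kcal/mol, four in five from +0.6 kcal/mol to +1.2 kcal/mol. For a further reaction of the class: its electronic barrier plus 1.0 kcal/mol, margin 0.4 kcal/mol: enough in at least four of five counted reactions. 13.8 kcal/mol plus 1.0 kcal/mol makes 14.8 kcal/mol; computed: 14.7 kcal/mol; the gap, 0.1 kcal/mol, lies inside the margin.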